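Two bonds have to be made in `FC(F)(F)/[CH:2]=[CH:3]/[CH:4]=[CH:7]/COC[CH:6]=[CH2:9]>>FC(F)(F)[C@H:2]1[CH2:9][C@H:6]2COC[C@H:7]2[CH:4]=[CH:3]1`: C7-C6 and C2-C9. No pair of bonded atoms comes apart in the drawing. Instead, C3-C2, C7-C4 and C6-C9 each drop to a single bond, and C4-C3 rises to a double bond. The step drawn here, read from left to right, is an intramolecular Diels-Alder reaction.

The trifluoromethyl group stands on C2, and C9 is the methylene end of the reactant. C7 and C6 are linked by a tether of two methylene groups with an oxygen between them, so closing C7-C6 makes a five-membered ring that holds this oxygen. The second new bond, C2-C9, closes a six-membered ring of C2, C3, C4, C7, C6 and C9, and the two rings of the product share C7-C6. At the saddle point, the ring fusion at C7-C6 is cis.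

The saddle point and the minima on both sides were optimised at B3LYP-D3(BJ)/def2-SVP in gas phase, and every other level here is a single point on those geometries. How high is the barrier of this step at each level? What reaction energy goes with each? And by how much does each single point differ from the geometry's own level?

In this account, energies are given in electronic energy at B3LYP-D3(BJ)/def2-SVP in the gas phase and a barrier is counted from the reactant at its lowest located minimum, unless something else is named. The step faces a barrier of 20.7 kcal/mol at B3LYP-D3(BJ)/def2-SVP in the gas phase, in electronic energy, above the reactant at its lowest located minimum. The first single point yields a barrier of 24.2 kcal/mol at ωB97X-D/def2-SVP//B3LYP-D3(BJ)/def2-SVP in the gas phase, in electronic energy, above the reactant at its lowest located minimum. With the next one the step has a barrier of 25.4 kcal/mol at ωB97X-D/6-311+G(d,p)//B3LYP-D3(BJ)/def2-SVP in the gas phase, in electronic energy, above the reactant at its lowest located minimum. The remaining single point yields a barrier of 25.5 kcal/mol at ωB97M-V/def2-TZVP//B3LYP-D3(BJ)/def2-SVP in the gas phase, in electronic energy, above the reactant at its lowest located minimum.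

Now the reaction energies, with the levels in the same order. Closing both rings comes with a reaction energy of -37.9 kcal/mol at B3LYP-D3(BJ)/def2-SVP in the gas phase, in electronic energy, between the reactant and the product, each at its lowest located minimum. The first single point yields a reaction energy of -46.6 kcal/mol at ωB97X-D/def2-SVP//B3LYP-D3(BJ)/def2-SVP in the gas phase, in electronic energy, between the reactant and the product, each at its lowest located minimum. The next brings a reaction energy of -42.1 kcal/mol at ωB97X-D/6-311+G(d,p)//B3LYP-D3(BJ)/def2-SVP in the gas phase, in electronic energy, between the reactant and the product, each at its lowest located minimum. The remaining one yields a reaction energy of -41.6 kcal/mol at ωB97M-V/def2-TZVP//B3LYP-D3(BJ)/def2-SVP in the gas phase, in electronic energy, between the reactant and the product, each at its lowest located minimum.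

That leaves the size of each shift for this one saddle point. Set against B3LYP-D3(BJ)/def2-SVP, ωB97X-D/def2-SVP//B3LYP-D3(BJ)/def2-SVP raises the barrier, counted from the reactant at its lowest located minimum, by 3.5 kcal/mol; both barriers are in electronic energy in the gas phase. Next, set against B3LYP-D3(BJ)/def2-SVP, ωB97X-D/6-311+G(d,p)//B3LYP-D3(BJ)/def2-SVP raises the barrier, counted from the reactant at its lowest located minimum, by 4.7 kcal/mol; both barriers are in electronic energy in the gas phase. Finally, set against B3LYP-D3(BJ)/def2-SVP, ωB97M-V/def2-TZVP//B3LYP-D3(BJ)/def2-SVP raises the barrier, counted from the reactant at its lowest located minimum, by 4.8 kcal/mol; both barriers are in electronic energy in the gas phase.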